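`O=[C:6]1[CH2:9][C@H:8](c2ccncc2)[O:4]1>>O=[C:6]=[O:4].c1cc([CH:8]=[CH2:9])ccn1`

`O=[C:6]1[CH2:9][C@@H:8](C2CC2)[O:4]1>>O=[C:6]=[O:4].C1CC1[CH:8]=[CH2:9]`

Each of the two reactions drawn here, read from left to right, is a loss of carbon dioxide from a beta-lactone ([2+2] cycloreversion to an alkene).

What stays the same in both reactions is the core of the starting material: a four-membered ring with an ester built into it. Going round that ring, the carbonyl carbon C6 is joined to the methylene carbon C9, C9 to C8, C8 to the ring oxygen O4, and O4 back to C6. Two bonds break, C9-C6 and C8-O4, and none forms. C9-C8 rises to a double bond, and O4-C6 rises to a double bond. C6 leaves with O4 and its carbonyl oxygen as carbon dioxide, the same product in both reactions. The one change is the group on C8. In the 4-pyridyl member it is a pyridine ring, six-membered with one nitrogen, bonded through the carbon opposite that nitrogen. In the cyclopropyl member it is a three-membered ring of carbons, bonded through one of them. Either way the group sits directly on C8, one end of the C8-O4 bond that breaks. No bond of either ring breaks in the drawing. The 4-pyridyl member gives the alkene with the pyridine ring on C8, and the cyclopropyl member gives the alkene with the three-membered ring on C8. In both alkenes C9 is the methylene end.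

The kind of energy and the level stay the same throughout: electronic energy, at B3LYP-D3(BJ)/def2-SVP; no lower barrier is named where the two lie within 1.0 kcal/mol; for either member a barrier is the height above the reactant at its lowest located minimum; the geometries come from the gas phase for both media.

The barriers in the gas phase are 35.2 kcal/mol for the 4-pyridyl member and 33.3 kcal/mol for the cyclopropyl member; between the two lies a gap of 1.9 kcal/mol, the cyclopropyl member being the lower.

In a conductor-like polarizable continuum model of acetonitrile, the 4-pyridyl member has a barrier of 31.4 kcal/mol and the cyclopropyl member one of 26.8 kcal/mol, a gap of 4.6 kcal/mol with the cyclopropyl member as the lower.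

From the gas phase to the conductor-like model of acetonitrile the 4-pyridyl member's barrier moves by -3.8 kcal/mol and the cyclopropyl member's by -6.5 kcal/mol; with its sign, as the cyclopropyl member's barrier less the 4-pyridyl member's, the gap reads -1.9 kcal/mol and then -4.6 kcal/mol: a move of 2.7 kcal/mol.

Among 196 counted pairs that 106 reactions of the class form, the same change of medium moves a barrier by 4.3 kcal/mol in the median and a pair's gap by 1.4 kcal/mol, sizes without sign; eight of ten gaps move by 3.1 kcal/mol or less; the order that is called in the gas phase, in 151 pairs, stands in the conductor-like model of acetonitrile in 140, is turned round in none and is too close to call in 11; this pair is among those counted.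

With a further pair of the class in view, the gap in the gas phase stands for the gap in the conductor-like model of acetonitrile, give or take 3.1 kcal/mol in eight cases of ten; a barrier by itself moves by 4.3 kcal/mol in the median, at least twice as far as a gap (1.4 kcal/mol); the 3.1 kcal/mol comes from the spread of the gaps' moves and says nothing of the error of the continuum model.

With 2.7 kcal/mol, the move of this pair's gap lies within the allowance of 3.1 kcal/mol; and the order stands: the lower barrier is the cyclopropyl member's in the gas phase and in the conductor-like model of acetonitrile.

How often such an estimate holds was counted on some computed cases of the class; for further cases it may hold less often.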